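`C[Si](C)(C)O[C:1]1=[C:3](C)[CH2:11][CH:2]=[CH:5][CH2:10]1>>C[Si](C)(C)O[c:1]1[c:3](C)[cH:11][cH:2][cH:5][cH:10]1.[H][H]`

`C[C:3]1=[C:1](c2c(F)c(F)c(F)c(F)c2F)[CH2:10][CH:5]=[CH:2][CH2:11]1>>C[c:3]1[c:1](-c2c(F)c(F)c(F)c(F)c2F)[cH:10][cH:5][cH:2][cH:11]1.[H][H]`

Each of the two reactions drawn here, read from left to right, is a loss of dihydrogen from a cyclohexa-1,4-diene to an arene.

The single change between the two structures lies on C1. The trimethylsiloxy member carries there a trimethylsiloxy group, joined to the ring through its oxygen, with three methyl groups on the silicon. The pentafluorophenyl member carries a pentafluorophenyl group, joined through one carbon of a second six-membered ring whose other five carbons each bear one fluorine. Everything else in the two reactants is the same. Each is a six-membered carbocycle with double bonds at C1-C3 and C2-C5. C3 bears a methyl group, and C10 and C11 are the two ring methylene carbons, separated by two ring atoms in either direction round the ring. C10 is joined to C1 and C5, C11 to C3 and C2. In both members the same three bonds change: the H10-C10 bond breaks, the C11-H11 bond breaks, and the H10-H11 bond forms. The varied group stands next to a reacting atom: C1 is bonded directly to C10, the carbon that gives up H10. From C1, the path to C11, the carbon that gives up H11, runs through C3. The bond joining the group to C1 stays in place. The products are dihydrogen and an arene, a benzene ring with the methyl group on C3 and the varied group on the adjacent C1.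

Every barrier below is an electronic energy in the gas phase; a barrier means, for both members, the height above the reactant at its lowest located minimum; each structure is the one optimised at B3LYP-D3(BJ)/def2-SVP, whatever the level of its energy; no lower barrier is named where the two lie within 1.0 kcal/mol.

The trimethylsiloxy member comes to a barrier of 47.5 kcal/mol at B3LYP-D3(BJ)/def2-SVP, the pentafluorophenyl member to one of 46.1 kcal/mol; between the two lies a gap of 1.4 kcal/mol, the pentafluorophenyl member being the lower.

At ωB97M-V/def2-TZVP the calculation gives 51.1 kcal/mol for the trimethylsiloxy member and 50.1 kcal/mol for the pentafluorophenyl member: the two lie 1.0 kcal/mol apart, too close to call.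

The barriers move by +3.6 kcal/mol for the trimethylsiloxy member and by +4.0 kcal/mol for the pentafluorophenyl member between B3LYP-D3(BJ)/def2-SVP and ωB97M-V/def2-TZVP; the gap between the two, counted as the pentafluorophenyl member's barrier less the trimethylsiloxy member's, changes from -1.4 kcal/mol to -1.0 kcal/mol, by 0.4 kcal/mol.

For the 107 pairs counted in this class, which 71 reactions make up, a gap moves by 0.2 kcal/mol in the median where a barrier moves by 3.6 kcal/mol (sizes alone), and by 0.4 kcal/mol or less in eight pairs of ten; counted over the 45 pairs whose gap is called at B3LYP-D3(BJ)/def2-SVP: the same order at ωB97M-V/def2-TZVP in 40, the other order in none, too close to call in 5; this pair is one of those counted.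

Where a further pair of the class comes in, take the gap at B3LYP-D3(BJ)/def2-SVP as the estimate of the gap at ωB97M-V/def2-TZVP, usually to within 0.4 kcal/mol; the barriers themselves move at least twice as far: 3.6 kcal/mol in the median against 0.2 kcal/mol; none of these numbers says how accurate either level is.

With 0.4 kcal/mol, the move of this pair's gap lies within the 0.4 kcal/mol that eight of ten keep; the pentafluorophenyl member has the lower barrier at B3LYP-D3(BJ)/def2-SVP; at ωB97M-V/def2-TZVP the two are too close to call.

How often such an estimate holds was counted on some computed cases of the class; for further cases it may hold less often.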